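Start with what you can read off the drawing. The molecule `O=[c:1]1[o:5][c:2](-c2ccc(Cc3ccccc3)cc2)[n:7][s:9]1` holds a five-membered ring of carbon, oxygen, nitrogen and sulfur atoms. C1 carries a carbonyl oxygen and sits between O5 and S9. C2 carries the aryl group, a phenyl ring with a benzyl group at its para position, and it sits between O5 and N7. N7 is bonded to S9, and that closes the ring. Now write out the reaction as drawn: `O=[c:1]1[o:5][c:2](-c2ccc(Cc3ccccc3)cc2)[n:7][s:9]1>>O=[C:1]=[O:5].c1ccc(Cc2ccc([C:2]#[N+:7][S-:9])cc2)cc1`.

The step drawn here, read from left to right, is a loss of carbon dioxide from a 1,3,4-oxathiazol-2-one to a nitrile sulfide.

Two ring bonds break, C2-O5 and S9-C1. What would you expect from these structures? The forecaster reasoned that nothing attacked from outside and no proton moved, so the path should run in one continuous stage. The forecaster judged S9-C1 to be long and weak from the start. It reasoned that C2-O5 would be short and strong, and that its breaking would be repaid only as the carbon-nitrogen bond tightened. The forecaster concluded that S9-C1 should lengthen ahead of C2-O5. The forecaster reasoned that the nitrile sulfide would be a high-energy product, so the transition state should lie roughly midway. The forecaster reasoned that a fragmentation of this kind should call for strong heating, and it guessed its barrier from that.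

Now you walk the path, and you need two conventions for it. For the energies, the level is B3LYP-D3(BJ)/def2-SVP in the gas phase and the energies are given in electronic energy, unless something else is named; a barrier is counted from the minimum at the reactant end of the path. For the bonds, charges are IAO charges and bond orders are Wiberg bond orders in the IAO basis.

How many stages does the path have? The blind forecast that the path would run in one stage holds: the path runs in one stage.

How high is the climb? The calculation gives a 33.5 kcal/mol barrier in electronic energy above the minimum at the reactant end of the path at B3LYP-D3(BJ)/def2-SVP in the gas phase. Beside it stands a 41.0 kcal/mol barrier in electronic energy above the minimum at the reactant end of the path at ωB97M-V/def2-TZVP//B3LYP-D3(BJ)/def2-SVP in the gas phase. The blind forecast of 33.0 kcal/mol for the barrier in electronic energy above the minimum at the reactant end of the path at B3LYP-D3(BJ)/def2-SVP in the gas phase came out 0.5 kcal/mol too low, which counts as a hit.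

Where does the transition state lie? The transition state lies at 48% of the stretch of the path in which the bonds change. The blind forecast that the transition state would be central does not hold: judged by how far the bond changes have come, the transition state is late.

Now look at C2-O5 and S9-C1: at 49% of the stretch of the path in which the bonds change the electronic energy at B3LYP-D3(BJ)/def2-SVP in the gas phase is 33.5 kcal/mol above the minimum at the reactant end of the path, with C2-O5 at 2.07 Å (bond order 0.25), S9-C1 at 2.20 Å (0.51).

Do the two bonds break in step, or one after the other? The blind forecast that S9-C1 would change before C2-O5 along the path does not hold: along the path S9-C1 lags behind C2-O5. C2-O5 reaches half of its change at 32% of the stretch of the path in which the bonds change, while S9-C1 reaches half of its change at 48% of that stretch.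

Return to C2-O5 and S9-C1 on the far side of the barrier: at 98% of the stretch of the path in which the bonds change the electronic energy at B3LYP-D3(BJ)/def2-SVP in the gas phase is 19.0 kcal/mol above the minimum at the reactant end of the path, with C2-O5 at 2.49 Å (bond order 0.02), S9-C1 at 2.71 Å (0.11).

At 98% of that stretch the path is not yet at its end: the energy there lies 10.5 kcal/mol above the minimum at the product end of the path. The calculation closes with a reaction energy in electronic energy between the minima at the two ends of the path at B3LYP-D3(BJ)/def2-SVP in the gas phase that comes to 8.5 kcal/mol.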